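Read the groups off the drawing: `[C@H]1([OH:6])[C@@H](CO[C@@H](n2nnc(c2)COCc2ccc3ccccc3c2)[C@@H]1O)F.[C:5](=O)([n+:3]1ccc(cc1)N(C)C)C.O=[C:1](C)[O-:4]>>O=[C:5]([O:6][C@@H]1[C@H]([C@@H](OC[C@H]1F)n1nnc(COCc2ccc3c(c2)cccc3)c1)O)C.[OH:4][C:1](=O)C.N(C)(C)c1cc[n:3]cc1`. O6 is a hydroxyl oxygen of the substrate and carries H6. Its ring carbon has a neighbour bearing fluorine on one side and a neighbour bearing a second hydroxyl group on the other. The substrate's ring has six atoms, one of them oxygen.

C5 is the carbonyl carbon of the acetyl dimethylaminopyridinium. It bears a methyl group and is bonded to N3, the ring nitrogen with the formal positive charge, and the dimethylamino group sits on the ring carbon para to N3. O4 is an oxygen of the acetate, on C1, and carries the formal negative charge.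

As drawn, the step is an acyl transfer from an acyl pyridinium ion to an alcohol, with a carboxylate taking the proton.

Which bonds have to change? O6-C5 and H6-O4 form; C5-N3 and O6-H6 break.

How long are these bonds at the transition state, and which oxygen is H6 closer to there? The saddle point shows O6-C5 measuring 1.88 Å and H6-O4 at 1.09 Å and C5-N3 at 1.54 Å and O6-H6 at 1.36 Å at the transition state.

What do the same bonds measure on either side of it? In the reactant the calculation shows C5-N3 measuring 1.46 Å at the reactant end and O6-H6 at 0.99 Å at the reactant end. Among the products it has O6-C5 at 1.37 Å at the end of the path and H6-O4 at 0.98 Å at the end of the path.

What do the bond orders say about the same structure? The bond orders are of Wiberg's kind, by GFN2-xTB. Around H6 the optimised structure has a bond order of 0.23 for O6-H6 in the transition structure and a bond order of 0.60 for H6-O4. Around C5 it has a bond order of 0.37 for O6-C5 and a bond order of 0.81 for C5-N3. On the acetate it has a bond order of 1.28 for C1-O4.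

How high is this saddle point? Both geometries and energies were taken from a neural network potential, OrbMol v2. The potential imitates ωB97M-V/def2-TZVPD. A small network taught on similar steps at the potential's target DFT level corrected the electronic energies. Numbers mean gas-phase electronic energy, counted from the starting minimum; at the reactant end the molecules form a single complex. This step carries a barrier that comes to 15.8 kcal/mol. The start is one located arrangement of the partners, in one conformer, which need not be the lowest.

Where does the step finish? The computation yields an energy of reaction of -4.6 kcal/mol, between the minima at either end, where the products lie together as one complex. Zero-point energy is missing from the electronic energies, while a hydrogen moves in this step. The drawing leaves out a hydrogen bond from a hydroxyl hydrogen that stays on its atom to an oxygen (one bond from C1), present at all three points. At the end of this path the pyridine has left the carbon; a shallow tetrahedral adduct on the way is not ruled out at the reference level.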